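The phenyl member: `C/[N:7]=[N+:8](\C)[N-:3]c1ccccc1.Br[C:6]#[CH:1]>>C[N:7]1[N:8](C)[N:3](c2ccccc2)[CH:1]=[C:6]1Br`

The trifluoroacetyl member: `C/[N:7]=[N+:8](\C)[N-:3]C(=O)C(F)(F)F.Br[C:6]#[CH:1]>>C[N:7]1[N:8](C)[N:3](C(=O)C(F)(F)F)[CH:1]=[C:6]1Br`

The two reactions drawn here belong to one class: read from left to right, each is a 1,3-dipolar cycloaddition of an azimine to an alkyne.

What stays the same in both reactions is the alkyne and the azimine's three-nitrogen chain. The alkyne carries bromine on C6 and hydrogen on C1, with a triple bond between these two carbons. The azimine chain runs N7, N8, N3: N7 bears a methyl group and is double-bonded to N8, N8 bears a second methyl group and the formal positive charge, and N3 carries the formal negative charge. In both reactions N7-C6 forms and N3-C1 forms, which joins the two ends of the chain to the two alkyne carbons; none of the drawn bonds breaks. N7-N8 drops to a single bond, and C6-C1 is a double bond in the product. The one group that differs sits on N3, itself an atom that receives a new bond: in the phenyl member N3 is attached to a ring carbon of a phenyl group, in the trifluoroacetyl member to the carbonyl carbon of a trifluoroacetyl group. Each product is a neutral five-membered ring of N7, N8, N3, C1 and C6, with methyl groups on N7 and N8, bromine on C6, hydrogen on C1, and the phenyl or trifluoroacetyl group on N3.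

Both members' barriers are counted from the separated molecules; which barrier is the lower is said only for gaps over 1.0 kcal/mol; the barriers are given in electronic energy, in the gas phase; both levels use one set of geometries, optimised at B3LYP-D3(BJ)/def2-SVP.

The phenyl member comes to a barrier of 7.5 kcal/mol at B3LYP-D3(BJ)/def2-SVP, the trifluoroacetyl member to one of 5.9 kcal/mol; between the two lies a gap of 1.6 kcal/mol, the trifluoroacetyl member being the lower.

At B3LYP-D3(BJ)/def2-TZVP the barrier is 11.5 kcal/mol for the phenyl member and 11.2 kcal/mol for the trifluoroacetyl member: the two lie 0.3 kcal/mol apart, too close to call.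

With the change of level the phenyl member's barrier moves by +4.0 kcal/mol and the trifluoroacetyl member's by +5.3 kcal/mol; taken as the trifluoroacetyl member's barrier less the phenyl member's, the gap is -1.6 kcal/mol at B3LYP-D3(BJ)/def2-SVP and -0.3 kcal/mol at B3LYP-D3(BJ)/def2-TZVP, a move of 1.3 kcal/mol.

Over 532 counted pairs, made of 359 reactions of this class, the median size of a barrier's move is 5.1 kcal/mol, that of a gap's move 0.6 kcal/mol; 1.4 kcal/mol or less is the move of eight gaps in ten; 355 of the pairs have a gap that is called at B3LYP-D3(BJ)/def2-SVP: at B3LYP-D3(BJ)/def2-TZVP the order is kept in 311 of these, turned round in none and too close to call in 44; this pair is among those counted.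

Where a further pair of the class comes in, carry the gap over from B3LYP-D3(BJ)/def2-SVP to B3LYP-D3(BJ)/def2-TZVP unchanged and allow 1.4 kcal/mol, which covers eight cases of ten; the barriers themselves move at least twice as far: 5.1 kcal/mol in the median against 0.6 kcal/mol; none of these numbers says how accurate either level is.

This pair's own move of the gap, 1.3 kcal/mol, lies within the 1.4 kcal/mol that covers eight cases of ten; the order of the two is called at B3LYP-D3(BJ)/def2-SVP and too close to call at B3LYP-D3(BJ)/def2-TZVP.

How often such an estimate holds was counted on some computed cases of the class; for further cases it may hold less often.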